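The bonds to make and break in `C[CH2:9][NH:7][CH:5](C)[CH2:2]C>>C/[CH:9]=[NH+:7]\[CH-:5]C.C[CH3:2]` are three: C2-H9 forms, C5-C2 breaks and C9-H9 breaks. Steps of two public data sets, computed anew, with the same pattern of forming, breaking and order-changing bonds between the same elements make up its class.

Let us read the structures atom by atom, and you can follow along with the labels. What is the starting molecule? It is `C[CH2:9][NH:7][CH:5](C)[CH2:2]C`, a secondary amine with an ethyl group and a sec-butyl group on N7. N7 also carries one hydrogen, and nothing in this molecule bears a formal charge. Which atoms sit where? On the ethyl side, C9 is the methylene carbon bonded to N7; it bears a methyl group and two hydrogens, and H9 is one of those two. On the sec-butyl side, C5 is the carbon bonded to N7; it bears a methyl group, one hydrogen and C2. C2 is a methylene carbon with a methyl group of its own.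

Where does H9 end up? It passes from C9 to C2. C2 now bears three hydrogens and its methyl group, and you have ethane, `C[CH3:2]`. One molecule goes in and two come out. The other product is `C/[CH:9]=[NH+:7]\[CH-:5]C`. In it, C9-N7 rises to a double bond, and C9 keeps its methyl group and one hydrogen. N7 keeps its hydrogen and bears a positive formal charge, while C5 keeps its methyl group and its hydrogen and bears a negative formal charge. The bond between N7 and C5 is drawn single on both sides. And the saddle point? There the reacting atoms H9, C2, C5, N7 and C9 form a ring of five atoms.

Both barriers are electronic energies in the gas phase, counted from the minimum at the reactant end of the path, on geometries from B3LYP-D3(BJ)/def2-SVP. +0.6 kcal/mol: by so much this step's barrier moves from M06-2X/def2-TZVP, 83.3 kcal/mol, to ωB97M-V/def2-TZVP, 83.9 kcal/mol. Its class, 79 steps computed alike, has a median of +0.4 kcal/mol for that change, with eight of ten from -0.1 kcal/mol to +0.8 kcal/mol: this step lies inside that span. Between M06-2X/def2-TZVP and ωB97M-V/def2-TZVP the class's median move is small, +0.4 kcal/mol: on a next step of this class computed alike it is the allowance that counts: 0.5 kcal/mol around the barrier at M06-2X/def2-TZVP with the median added, as in eight of ten or more of these steps. On this step itself 83.3 kcal/mol with the median added gives 83.7 kcal/mol, 0.2 kcal/mol from the 83.9 kcal/mol at ωB97M-V/def2-TZVP: within that allowance; taken as it is, the barrier at M06-2X/def2-TZVP misses that at ωB97M-V/def2-TZVP by 0.6 kcal/mol; this step is one of the 79 steps counted.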